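The forecaster could see the structures, the bonds that change, the level and the medium; it could see no number of the calculation, neither a length nor an energy. What lay before it was this reaction: `Fc1ccc([C:4]2=[C:5](F)[C:7](=[O:10])[C:6](=[O:3])[O:1]2)cc1>>[O+:3]#[C-:6].Fc1ccc([C:4](=[O:1])[C:5](F)=[C:7]=[O:10])cc1`. 

As drawn, from left to right, this step is a loss of carbon monoxide from a furan-2,3-dione to an alpha-oxoketene.

The ring of the reactant has five atoms: O1, C4, C5, C7 and C6. C4 carries the para-fluorophenyl group and is drawn double to C5, which carries a fluorine. C7 and C6 are adjacent carbonyl carbons, with O10 on C7 and O3 on C6, and C6 is bonded to O1 as well. Two bonds break, O1-C6 and C6-C7, and both of them sit at C6. That atom leaves with O3 as carbon monoxide, `[C-]#[O+]`. The four remaining ring atoms open into the chain of `[O:10]=[C:7]=[C:5](F)[C:4](=[O:1])c1ccc(F)cc1`: O1-C4 rises to a double bond, C5-C4 drops to a single bond, and C7-C5 rises to a double bond, while C6-O3 rises to a triple bond in the carbon monoxide.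

The forecaster expected one concerted transition state for the departure of C6. The forecaster reasoned that C6-C7 should be the weaker bond, because repulsion between two adjacent electron-poor carbonyl carbons would destabilise it. O1-C6 was thought to be an ester-type linkage with partial double-bond character. It expected C6-C7 to be stretched considerably further than O1-C6 at the transition state. The forecaster judged that both bonds would be substantially but not fully broken there, and it concluded that the transition state would be central. The forecaster argued that the para-fluorophenyl group on C4 should lower the energy of the unfolding fragment, and that the fluorine on C5 should partly offset that gain.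

The carbon-oxygen bond comes up for inspection now. The path opens with an O1-C6 distance of 1.39 Å at the reactant end of the path and reaches an O1-C6 distance of 2.24 Å at the transition state. The forecast of 1.78 Å for O1-C6 turned out 0.46 Å too short. For the carbon-carbon bond, the path runs from a C6-C7 distance of 1.55 Å at the reactant end of the path to a C6-C7 distance of 2.25 Å at the transition state. The forecast of 2.05 Å for C6-C7 turned out 0.20 Å too short. The forecast that C6-C7 would be stretched considerably further than O1-C6 does not hold: O1-C6 has lengthened more.

Lengths give one measure of a breaking bond, and bond orders give another. For these, bond orders are Wiberg bond orders in the IAO basis and charges are IAO charges, at B3LYP-D3(BJ)/def2-SVP. The two breaking bonds stand at O1-C6 with a bond order of 0.15 at the transition state and C6-C7 with a bond order of 0.24. The bonds of the opening chain appear as O1-C4 with a bond order of 1.62, C7-C5 with a bond order of 1.45 and C5-C4 with a bond order of 1.13. The bonds to the two outer oxygens appear as C6-O3 with a bond order of 2.45 and C7-O10 with a bond order of 2.03. O1-C6 has made 85% of its change in bond order, and C6-C7 has made 73% of its change in bond order. The two breaking bonds have made 79% of their change in bond order on average, with a synchronicity of 0.92 at the transition state. The blind forecast that the transition state would be central does not hold: the transition state is late.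

Charges can be set side by side for the atoms around the breaking bonds. The departing carbon appears as C6 with a charge of 0.47 e at the reactant end of the path and then as C6 with a charge of 0.23 e at the transition state. The ring oxygen appears as O1 with a charge of -0.32 e at the reactant end of the path and then as O1 with a charge of -0.43 e at the transition state. The neighbouring carbon appears as C7 with a charge of 0.27 e at the reactant end of the path and then as C7 with a charge of 0.42 e at the transition state.

Energies come next. The level is ωB97M-V/def2-TZVP//B3LYP-D3(BJ)/def2-SVP in the gas phase, the energies are given in electronic energy and a barrier is counted from the reactant at its lowest located minimum, unless something else is named. The whole step carries a reaction energy of 23.2 kcal/mol at ωB97M-V/def2-TZVP//B3LYP-D3(BJ)/def2-SVP in the gas phase, in electronic energy, between the separate, relaxed molecules of the two sides.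

Going from the gas phase to the SMD (solvation model based on density) continuum model of toluene at B3LYP-D3(BJ)/def2-SVP, in electronic energy, raises the barrier, counted from the reactant at its lowest located minimum, by 3.2 kcal/mol. Going from the gas phase to the SMD (solvation model based on density) continuum model of acetonitrile at B3LYP-D3(BJ)/def2-SVP, in electronic energy, raises the barrier, counted from the reactant at its lowest located minimum, by 5.0 kcal/mol.

For the climb itself, on the geometries optimised at B3LYP-D3(BJ)/def2-SVP, the saddle point's and those of the minima on both sides, the barrier in electronic energy above the reactant at its lowest located minimum in the gas phase comes to 35.9 kcal/mol at B3LYP-D3(BJ)/def2-SVP, 34.6 kcal/mol at B3LYP/6-31G(d), 34.9 kcal/mol at ωB97X-D/6-311+G(d,p), 36.4 kcal/mol at ωB97X-D/def2-TZVP and 33.2 kcal/mol at ωB97M-V/def2-TZVP. The blind forecast of 31.0 kcal/mol for the barrier in electronic energy above the reactant at its lowest located minimum at ωB97M-V/def2-TZVP//B3LYP-D3(BJ)/def2-SVP in the gas phase turned out 2.2 kcal/mol too low.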